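`CC(=O)O/[CH:4]=[CH:9]/[CH:3]=[CH2:1].c1ccc([CH:8]=[S:5])cc1`

The ring of atoms in which the bonds change runs through C1, C3, C9, C4, C8 and S5, in the reaction `CC(=O)O/[CH:4]=[CH:9]/[CH:3]=[CH2:1].c1ccc([CH:8]=[S:5])cc1>>CC(=O)O[C@H:4]1[CH:9]=[CH:3][CH2:1][S:5][C@H:8]1c1ccccc1`. The step drawn here, read from left to right, is a hetero-Diels-Alder reaction of a diene with a thiocarbonyl compound. The diene is a chain of four carbons, C4, C9, C3 and C1, with double bonds at C4-C9 and C3-C1 and a single bond at C9-C3. C1 is its unsubstituted methylene end. C4, at the opposite end, bears the oxygen of an acetate ester group, and the double bond C4-C9 is drawn with trans geometry. The partner is thiobenzaldehyde, whose carbon-sulfur double bond C8-S5 ends in a bare sulfur atom, with a phenyl group and a hydrogen on C8. The product side holds one molecule, a six-membered ring containing one sulfur atom. Two bonds form: C4-C8 joins the carbon bearing the ester oxygen to the thiocarbonyl carbon, and C1-S5 joins the methylene end of the diene to sulfur. C8-S5 drops to a single bond. C4-C9 and C3-C1 each drop to a single bond. C9-C3 rises to a double bond, the sole carbon-carbon double bond of the new ring. C4 and C8, now bonded ring neighbours, are stereocentres in the product, each drawn with a defined configuration. The transition state is endo, the reference group being the phenyl group. Throughout this class two molecules become one; for both reaction energies the reactant side's energy is taken off the product side's: a difference between the separate, relaxed molecules of the two sides; geometries, harmonic frequencies and energies are all computed at B3LYP-D3(BJ)/def2-SVP in the gas phase; ideal gases, 1 atm for each species, 298.15 K: so the free energies are defined; the entropy term is the step's change of entropy times minus the temperature, and entropy that is lost gives that term a plus sign. The correction of this step is +18.2 kcal/mol: its reaction energy is -35.0 kcal/mol in electronic energy and -16.8 kcal/mol in free energy. The entropy term, taken alone, is +15.1 kcal/mol: joining two molecules into one turns translation and rotation into vibration; zero-point energy and thermal enthalpy account for the other +3.1 kcal/mol of the correction. Across all classes, over 30,148 computed steps in which two molecules become one (none larger than 28 non-hydrogen atoms), the corrections centre on a median of +18.1 kcal/mol, with four in five between +16.0 kcal/mol and +19.8 kcal/mol; for a step whose class is not counted, that gives the rule by the count of molecules: electronic reaction energy plus 18.1 kcal/mol, margin 2.1 kcal/mol. That count is mostly of cycloadditions, though, and a whole class of any kind can lie outside its margin, often at about 15 kcal/mol. +17.9 kcal/mol is the median correction of 160 counted steps of this one class; four in five of them lie from +16.9 kcal/mol to +18.9 kcal/mol; this step lies inside that range. For a further step of the class: add 17.9 kcal/mol to its electronic reaction energy to obtain the one in free energy; margin 1.0 kcal/mol, and at least four in five of the counted corrections lie that near the median; neither margin says how accurate a reaction energy is at this level: each measures the spread of the correction. For this step the estimate by the count of molecules is -16.9 kcal/mol, the computed value -16.8 kcal/mol: 0.1 kcal/mol away, inside the count's margin of 2.1 kcal/mol. By the class's median, -35.0 kcal/mol plus 17.9 kcal/mol, the estimate for this step is -17.1 kcal/mol: a gap of 0.3 kcal/mol to the computed -16.8 kcal/mol, inside the class's margin of 1.0 kcal/mol; here the rule by the count of molecules comes nearer.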